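`CS(=O)(=O)/[CH:5]=[CH:1]/[CH:7]=[CH2:4].N#C/[CH:2]=[CH:9]/C#N`

I begin with the drawings. Every member has a diene chain running C5, C1, C7, C4, and the group that varies sits directly on C5, a reacting atom. C4 is a methylene end. C1 and C7 lie between them and carry hydrogen alone. The other partner, `N#C/[CH:2]=[CH:9]/C#N`, is common to all twelve, with one cyano group on C2 and one on C9. One member's whole reaction stands for the shared change: `CS(=O)(=O)/[CH:5]=[CH:1]/[CH:7]=[CH2:4].N#C/[CH:2]=[CH:9]/C#N>>CS(=O)(=O)[C@H:5]1[CH:1]=[CH:7][CH2:4][C@@H:2](C#N)[C@@H:9]1C#N`.

What happens to the bonds in each case? C4-C2 forms. C5-C9 forms. C7-C1 rises to a double bond. C4-C7 drops to a single bond. C1-C5 drops to a single bond. C2-C9 drops to a single bond. In all twelve, the reacting atoms make a ring of six at the transition state.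

The differences all sit on C5. I sort the members by the atom bonded to C5, and I keep that sorting. Sulfur: methylsulfonyl, methylthio, ethylthio. Oxygen: acetoxy, methoxy. Nitrogen: nitro. Chlorine: chloro. Carbon: methoxymethyl, trifluoromethyl, cyclopropyl, methyl, 2-furyl. In methylsulfonyl the sulfur carries two oxygens and a methyl. In methylthio it carries the methyl alone. In methoxymethyl a methylene stands between C5 and the oxygen.

How high is each barrier? One convention covers every energy from here on: unless something else is named, an energy here is an electronic energy at ωB97M-V/def2-TZVP on geometries from B3LYP-D3(BJ)/def2-SVP in the gas phase, and a barrier is counted from the separated molecules. I start with the sulfur pair that differs by those two oxygens. In the calculation, the barrier in electronic energy above the separated molecules at ωB97M-V/def2-TZVP//B3LYP-D3(BJ)/def2-SVP in the gas phase for the methylthio member, 13.3 kcal/mol, is lower than that for the methylsulfonyl member, 17.6 kcal/mol. Now two groups attached through carbon: here the barrier in electronic energy above the separated molecules at ωB97M-V/def2-TZVP//B3LYP-D3(BJ)/def2-SVP in the gas phase for the methoxymethyl member, 13.2 kcal/mol, is lower than that for the trifluoromethyl member, 18.5 kcal/mol. With chlorine on C5 in one member and ethylthio in the other, the barrier in electronic energy above the separated molecules at ωB97M-V/def2-TZVP//B3LYP-D3(BJ)/def2-SVP in the gas phase for the chloro member, 16.8 kcal/mol, is higher than that for the ethylthio member, 13.2 kcal/mol. With acetoxy and methyl, the barrier in electronic energy above the separated molecules at ωB97M-V/def2-TZVP//B3LYP-D3(BJ)/def2-SVP in the gas phase for the acetoxy member, 15.6 kcal/mol, and that for the methyl member, 14.6 kcal/mol, are about the same. With methoxy and nitro, the barrier in electronic energy above the separated molecules at ωB97M-V/def2-TZVP//B3LYP-D3(BJ)/def2-SVP in the gas phase for the methoxy member, 14.0 kcal/mol, is lower than that for the nitro member, 20.0 kcal/mol. Two members remain. The computed climb for the next is a 14.6 kcal/mol barrier in electronic energy above the separated molecules at ωB97M-V/def2-TZVP//B3LYP-D3(BJ)/def2-SVP in the gas phase for the cyclopropyl member. Then comes a 14.1 kcal/mol barrier in electronic energy above the separated molecules at ωB97M-V/def2-TZVP//B3LYP-D3(BJ)/def2-SVP in the gas phase for the 2-furyl member. The whole set spans a range of 6.8 kcal/mol between the lowest and the highest value of the barrier in electronic energy above the separated molecules at ωB97M-V/def2-TZVP//B3LYP-D3(BJ)/def2-SVP in the gas phase in the series.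

Next I take the geometry, group by group. The sulfur members have lengths of 2.17 Å for C4-C2 and 2.30 Å for C5-C9 at the transition state of the methylsulfonyl member, lengths of 2.03 Å for C4-C2 and 2.49 Å for C5-C9 at the transition state of the methylthio member and lengths of 2.03 Å for C4-C2 and 2.50 Å for C5-C9 at the transition state of the ethylthio member. The oxygen members have lengths of 2.15 Å for C4-C2 and 2.36 Å for C5-C9 at the transition state of the acetoxy member and lengths of 2.06 Å for C4-C2 and 2.52 Å for C5-C9 at the transition state of the methoxy member. With nitrogen and with chlorine on C5, the optimised structures have lengths of 2.19 Å for C4-C2 and 2.30 Å for C5-C9 at the transition state of the nitro member and lengths of 2.15 Å for C4-C2 and 2.34 Å for C5-C9 at the transition state of the chloro member. Three of the carbon members have lengths of 2.21 Å for C4-C2 and 2.32 Å for C5-C9 at the transition state of the methoxymethyl member, lengths of 2.18 Å for C4-C2 and 2.32 Å for C5-C9 at the transition state of the trifluoromethyl member and lengths of 2.16 Å for C4-C2 and 2.36 Å for C5-C9 at the transition state of the methyl member. The remaining two have lengths of 2.15 Å for C4-C2 and 2.37 Å for C5-C9 at the transition state of the cyclopropyl member and lengths of 2.04 Å for C4-C2 and 2.49 Å for C5-C9 at the transition state of the 2-furyl member.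

I turn to the bonding and fix my terms: by bond order is meant the Wiberg bond order in the IAO basis, by charge the IAO charge, at B3LYP-D3(BJ)/def2-SVP. Which of the two new bonds has come further for methylthio and ethylthio? Here at the transition state of the methylthio member, C5-C9 is less advanced than C4-C2, and at the transition state of the ethylthio member, C5-C9 is less advanced than C4-C2. And for methoxy and 2-furyl? Again, at the transition state of the methoxy member, C5-C9 is less advanced than C4-C2, and at the transition state of the 2-furyl member, C5-C9 is less advanced than C4-C2. Where on the path does each transition state lie? The transition state is early in all twelve members.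

I have barriers and distances for all twelve, and I pair them now. Does the C4-C2 distance go along with the barrier?

Among the twelve members, in twenty-seven of the thirty-two pairs that differ in both, the lower barrier in electronic energy above the separated molecules at ωB97M-V/def2-TZVP//B3LYP-D3(BJ)/def2-SVP in the gas phase goes with the shorter C4-C2 distance at the transition state, in the other five with the longer; in fifteen further pairs the barrier differs though that distance does not.

Now the C5-C9 distance.

Among the twelve members, in thirty-four of the thirty-seven pairs that differ in both, the lower barrier in electronic energy above the separated molecules at ωB97M-V/def2-TZVP//B3LYP-D3(BJ)/def2-SVP in the gas phase goes with the longer C5-C9 distance at the transition state, in the other three with the shorter; in ten further pairs the barrier differs though that distance does not.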